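`N#CC[C:6](CC#N)=[S+:7][O-:3].N#C[C:5]#[C:9]C#N`

Start with the ring of atoms in which the bonds change: at the saddle point, the reacting atoms C6, S7, O3, C9 and C5 form a ring of five. The step as drawn is `N#CC[C:6](CC#N)=[S+:7][O-:3].N#C[C:5]#[C:9]C#N>>N#CC[C:6]1(CC#N)[S:7][O:3][C:9](C#N)=[C:5]1C#N`. As drawn, from left to right, this step is a 1,3-dipolar cycloaddition of a sulfine (a thiocarbonyl oxide) to an alkyne.

What are the two molecules? The one on the left is the sulfine. Its carbon, C6, bears two cyanomethyl groups, each a methylene carbon with a cyano group on it, and C6 is double-bonded to S7. S7 holds O3 by a single bond, and the drawing puts a formal plus charge on S7 and a formal minus charge on O3. You can read a chain of three atoms off this molecule, with C6 at one end and O3 at the other. The second molecule is the alkyne: C5 and C9 are joined by a triple bond, and each of them carries one cyano group.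

Which bonds must change? Two bonds form: C6-C5 joins the carbon of the sulfine to one alkyne carbon, and O3-C9 joins the oxygen of the sulfine to the other alkyne carbon. C6-S7 drops to a single bond. C5-C9 drops to a double bond. And S7-O3? You see a single bond there on both sides of the drawing, and the formal charges on S7 and O3 are absent from the right-hand side.

What do you get? The product is an uncharged five-membered ring in which sulfur and oxygen are bonded to each other. C6 is a saturated ring carbon that keeps both cyanomethyl groups, and the new ring double bond carries one cyano group at each end.

Counted from the separated molecules; in this class two molecules meet at the saddle point; all at B3LYP-D3(BJ)/def2-SVP, geometries and harmonic frequencies too, as ideal gases at 298.15 K and 1 atm each. The Gibbs free energy of activation is the electronic barrier plus the changes in zero-point energy and thermal enthalpy, plus the entropy term, which is minus the temperature times the change in entropy. The barrier goes from 11.4 kcal/mol in electronic energy to 23.4 kcal/mol in free energy: by +12.0 kcal/mol. Two molecules become one unit at the saddle point, so free motion turns into vibration: the entropy term alone comes to +12.3 kcal/mol. In the 615 reactions counted for this class the median correction is +13.8 kcal/mol, four in five from +12.6 kcal/mol to +15.3 kcal/mol; here it lies under that range. A margin of 1.5 kcal/mol around the electronic barrier plus 13.8 kcal/mol took in at least four in five of these reactions: keep it for a further reaction. Here: 11.4 kcal/mol plus 13.8 kcal/mol makes 25.2 kcal/mol, against 23.4 kcal/mol computed: 1.8 kcal/mol apart, outside the margin. The def2-SVP basis is too small for the bonds of oxidised sulfur. With the geometries unchanged, a better level, ωB97M-V/def2-TZVP, gives this step an electronic barrier of 20.7 kcal/mol.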